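At the reactant end of the path, before any bond has started to change, stand two separate molecules, `CC[C:8](C)=[C:5]=O` and `CC(C)[CH:4]=[C:6]=O`, and the step as drawn takes them to `CC[C@:8]1(C)[C:5](=O)[C@H:4](C(C)C)[C:6]1=O`. As drawn, from left to right, this step is a [2+2] cycloaddition of two ketenes to a cyclobutane-1,3-dione.

Take the left-hand molecule. C5 carries the oxygen through a double bond and is doubly bonded to C8 as well, and that places C5 between two double bonds. C8 bears an ethyl group and a methyl group and carries no hydrogen. The right-hand molecule has the same chain of atoms: C6 carries the oxygen through a double bond and is doubly bonded to C4. C4 bears an isopropyl group and one hydrogen. Next to the reacting atoms, the methylene carbon of the ethyl group stands directly on C8, and the branching carbon of the isopropyl group, with its two methyl groups, stands directly on C4.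

Two bonds form between the partners. C8-C6 forms and joins the substituted end carbon of the left-hand molecule to the oxygen-bearing carbon of the right-hand one. C5-C4 forms and joins the oxygen-bearing carbon of the left-hand molecule to the substituted end carbon of the right-hand one. Within the partners, C8-C5 drops to a single bond, and C4-C6 drops to a single bond. Every atom of both molecules stays in the product, and the drawing marks no bond as broken. The carbon-oxygen double bonds at C5 and C6 stand in the product as they stand in the reactants.

The product's ring has four members, C8, C5, C4 and C6 in that order, and C6 closes back onto C8. The two carbonyl carbons, C5 and C6, are separated on each side by one ring atom. C8 now has four carbon neighbours: the ethyl group, the methyl group, C5 and C6. C4 has the hydrogen, the isopropyl group, C5 and C6. Both C8 and C4 are drawn with a defined configuration. The path runs between these two ends, through one saddle point.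

Energies are electronic, at B3LYP-D3(BJ)/def2-SVP in the gas phase, counted from the complex of the two partners; how far a bond has come means the share made of its change in Wiberg bond order between the path's two ends. 17.7 kcal/mol is the barrier, -27.2 kcal/mol the reaction energy. At the saddle point C8-C6 measures 1.76 Å (bond order 0.61) and C5-C4 measures 2.67 Å (bond order 0.12). The 68 steps of its class, computed alike, have a median of 39% for how far the two forming bonds have come at the saddle point, and eight of ten lie between 29% and 47%; here it is 39% on the mean: this step lies inside that span. Halved at the median of their reaction energies, -27.8 kcal/mol, these steps show a median of 33% at the saddle points of the more downhill half and of 43% in the other half: in this class the bonds have come less far at the saddle points of the more downhill steps; this step is of the less downhill half. Three classes, computed alike and ordered by their median reaction energies, each with that median and, behind it, the median of how far the bonds have come at its saddle points: a 1,3-dipolar cycloaddition of a nitrile imine to an alkene, 273 steps: -56.0 kcal/mol, 23%; this step's class, 68 steps: -27.8 kcal/mol, 39%; a [2+2] cycloreversion of a cyclobutanone to a ketene and an alkene, 32 steps: +22.7 kcal/mol, 52%. In 99 of every 100 steps of this step's class the bond that stands in C8-C6's place is further along at the saddle point than the one in C5-C4's, in 1 the other way round; in 0 the two are level or no call can be made; in this step C8-C6 is the further along. A next step of this step's class has 10 points to allow for around the class's median: eight of ten or more of its steps keep within that; less far the more downhill that next step is.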